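The groups on the reacting atoms can be read straight off the drawing of the step, `[CH:1]#[N+:6][O-:3].CN(C)C(=O)[C:4]#[N:8]>>CN(C)C(=O)[c:4]1[o:3][n:6][cH:1][n:8]1`.

As drawn, from left to right, this step is a 1,3-dipolar cycloaddition of a nitrile oxide to a nitrile.

The nitrile oxide `[CH:1]#[N+:6][O-:3]` carries a single hydrogen on C1 and no other substituent: C1 is triple-bonded to N6, which bears a formal positive charge, and N6 is singly bonded to O3, which bears a formal negative charge. The nitrile `CN(C)C(=O)[C:4]#[N:8]` has a dimethylamide group on C4: the carbonyl carbon of that group is bonded directly to C4, and its nitrogen carries two methyl groups. N8, at the far end of the triple bond from C4, bears no substituent. The product `CN(C)C(=O)[c:4]1[o:3][n:6][cH:1][n:8]1` is an oxadiazole, a five-membered ring that runs C4, O3, N6, C1, N8 and back to C4. Two bonds are new on the product side: C1-N8 joins the carbon of the nitrile oxide to the nitrogen of the nitrile, and O3-C4 joins the oxygen of the nitrile oxide to the carbon of the nitrile. Both triple bonds are gone: C1-N6 and N8-C4 are each drawn as double bonds in the ring. The formal charges on N6 and O3 are absent from the product.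

The comparison is of electronic energies in the gas phase; only the level of the energy changes: the geometries are those of B3LYP-D3(BJ)/def2-SVP; each reaction energy is taken between the separate, relaxed molecules of the two sides. At B3LYP-D3(BJ)/def2-SVP this step's reaction energy is -53.8 kcal/mol; at ωB97M-V/def2-TZVP it is -56.9 kcal/mol: the reaction energy shifts by -3.1 kcal/mol. In this class, with 66 steps counted, the shift has its median at -4.7 kcal/mol; -5.3 kcal/mol to -3.6 kcal/mol holds eight of ten; among those counted, this step lies over that span. On a further step of the class, the class's rule gives its reaction energy at ωB97M-V/def2-TZVP as the one at B3LYP-D3(BJ)/def2-SVP less 4.7 kcal/mol, usually to within 1.1 kcal/mol, that span's farthest reach from its median; it is the shift's spread that the margin measures: how near either level comes to the true value is another matter. Applied to this step, the rule turns -53.8 kcal/mol into -58.5 kcal/mol (less 4.7 kcal/mol), where ωB97M-V/def2-TZVP gives -56.9 kcal/mol; 1.6 kcal/mol apart, outside the margin.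

How often such an estimate holds was counted on some computed cases of the class; for further cases it may hold less often.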